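Sulfur is the place to start in `CC(=O)OC[S@:5]([CH2:4][CH:3]=[CH2:1])=[O:7]>>CC(=O)OC[S:5][O:7][CH2:1][CH:3]=[CH2:4]`: on the left S5 carries the oxygen O7, an allyl chain through its methylene C4, and a second methylene that holds an acetoxy group.

The step drawn here, read from left to right, is a [2,3]-sigmatropic rearrangement of an allylic sulfoxide or selenoxide (the Mislow-Evans type).

The starting molecule is a sulfoxide with a stereocentre at S5, and the drawing gives that centre one definite handedness. The allyl chain runs from S5 to the methylene C4, then to C3, a carbon bearing one hydrogen, then to C1, the terminal methylene. C3 and C1 share the drawn carbon-carbon double bond of the chain. O7 sits on S5 with a drawn double bond and carries nothing else. The acetoxy group stands one carbon away from sulfur, on the methylene that stays attached to S5 on both sides of the arrow, and the ester is drawn the same on both sides.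

The new bond is C1-O7, which joins the terminal carbon of the allyl chain to the oxygen. C4-S5 breaks, and the chain leaves sulfur at the carbon where it was attached. C3-C4 rises to a double bond. C1-C3 drops to a single bond. S5-O7 drops to a single bond. At the saddle point, S5, O7, C1, C3 and C4 form a ring of five atoms.

What is new in the product is an open chain with a sulfur-oxygen-carbon link and a terminal double bond at C4. The drawn stereocentre at S5 is gone, and S5 now bears two single bonds, one to O7 and one to the methylene of the acetoxy group.

On geometries from B3LYP-D3(BJ)/def2-SVP throughout: electronic energies in the gas phase, with barriers from the reactant at its lowest located minimum. The barrier of this step: 13.5 kcal/mol at B3LYP-D3(BJ)/def2-SVP; 20.1 kcal/mol at B3LYP-D3(BJ)/def2-TZVP; the move, +6.6 kcal/mol. Of its class 114 steps are computed alike: for them that move has a median of +5.9 kcal/mol, and eight of ten lie between +2.4 kcal/mol and +7.3 kcal/mol: this step lies inside that span. In eight of ten or more of these steps the class's median, added to the barrier at B3LYP-D3(BJ)/def2-SVP, gave the barrier at B3LYP-D3(BJ)/def2-TZVP to within 3.5 kcal/mol: on a next step of the class computed alike allow for that much. For this step the sum is 19.4 kcal/mol and the barrier at B3LYP-D3(BJ)/def2-TZVP 20.1 kcal/mol: 0.7 kcal/mol apart, within the allowance; with nothing added the two barriers lie 6.6 kcal/mol apart; this step is itself among the 114 steps counted.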